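Student: Which bonds have to be made and broken in `FC(F)(F)[C:5]([CH:6]=[CH2:1])=[CH2:4].O=C/[CH:7]=[CH:2]/Cl>>O=C[C@@H:7]1[CH2:1][CH:6]=[C:5](C(F)(F)F)[CH2:4][C@H:2]1Cl`, and what stands on each side of this step?

Tutor: Two bonds form, C1-C7 and C4-C2, and the bonds that are gone are three carbon-carbon double bonds. As drawn, from left to right, this step is a Diels-Alder reaction. On the left stand two molecules. One is a four-carbon diene with methylene ends C1 and C4 and inner carbons C6 and C5; C5 carries the trifluoromethyl group and C6 a hydrogen. The other is a three-carbon aldehyde with the formyl group on C7 and a chlorine atom on C2, drawn trans across the C7-C2 double bond. On the right stands one molecule, a cyclohexene whose six-membered ring runs C1, C6, C5, C4, C2, C7. C1-C6 drops to a single bond, and C5-C4 drops to a single bond. C7-C2 also drops to a single bond. C6-C5 rises to a double bond, the one double bond of the ring. C1 and C4 are now ring methylene groups. C7 and C2 are neighbouring stereocentres, each with a hydrogen and with its configuration drawn.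

Each reaction energy is taken between the separate, relaxed molecules of the two sides; both levels are run on one set of geometries, from B3LYP-D3(BJ)/def2-SVP; the energies are electronic, in the gas phase. From M06-2X/def2-TZVP to ωB97M-V/def2-TZVP this step's reaction energy goes from -47.5 kcal/mol to -50.1 kcal/mol: a shift of -2.6 kcal/mol. In this class, with 4,069 steps counted, the shift has a median of -2.7 kcal/mol, eight of ten from -4.1 kcal/mol to -1.8 kcal/mol; this step, one of those counted, lies inside that span. As to a further step of the class, the reaction energy at ωB97M-V/def2-TZVP is estimated as the one at M06-2X/def2-TZVP less 2.7 kcal/mol, give or take 1.4 kcal/mol (how far the span above reaches from its median); that margin is on the change of level alone. Worked on this step, -47.5 kcal/mol less 2.7 kcal/mol makes -50.2 kcal/mol, against -50.1 kcal/mol at ωB97M-V/def2-TZVP, 0.1 kcal/mol away, inside the margin.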